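Start with what the drawing shows: `C[C:3]1(C)[CH:4]=[C:7](c2ccc(Br)cc2)[CH:9]=[CH:8][S:5]1>>C[C:3](C)=[CH:4]/[C:7](c1ccc(Br)cc1)=[CH:9]\[CH:8]=[S:5]`. In the ring, S5 is bonded to C3 and to C8. C3 is the saturated ring carbon and carries two methyl groups. Its ring neighbour C4 bears one hydrogen, and C7, next along, carries the para-bromophenyl group. C9 and C8 each bear one hydrogen. The sulfur-containing ring has six atoms as drawn. One bond has to break, S5-C3. Around it the drawn bonds change: S5-C8, C3-C4 and C7-C9 each rise to a double bond, while C4-C7 and C9-C8 each drop to a single bond.

As drawn, from left to right, this step is a six-electron ring opening of a 2H-thiopyran, in which the bond from sulfur to the saturated ring carbon breaks, to an open-chain thiocarbonyl compound with a cis middle double bond.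

What has to be known next is the height of the path, and the careful reader asks at once at which level of theory. The saddle point and the minima on both sides were optimised at B3LYP-D3(BJ)/def2-SVP; ωB97X-D/def2-SVP and ωB97X-D/def2-TZVP are single points on those structures. How much does the barrier of this one step depend on that choice? What does exchanging the functional at the same basis set do? What happens when the basis set is exchanged as well?

The convention comes first: barriers are counted from the reactant at its lowest located minimum; unless something else is named they are given in electronic energy, in the gas phase, at B3LYP-D3(BJ)/def2-SVP. Take the exchange of functional at the same basis set: in electronic energy in the gas phase, the change from B3LYP-D3(BJ)/def2-SVP to ωB97X-D/def2-SVP//B3LYP-D3(BJ)/def2-SVP raises the barrier, counted from the reactant at its lowest located minimum, by 6.4 kcal/mol. The second comparison starts from the same level and changes the basis set as well: in electronic energy in the gas phase, the change from B3LYP-D3(BJ)/def2-SVP to ωB97X-D/def2-TZVP//B3LYP-D3(BJ)/def2-SVP raises the barrier, counted from the reactant at its lowest located minimum, by 7.0 kcal/mol.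

Shifts are differences, so what are the barriers themselves? For the saddle point of this ring opening, the calculation gives a 23.6 kcal/mol barrier in electronic energy above the reactant at its lowest located minimum at B3LYP-D3(BJ)/def2-SVP in the gas phase. Next in the same order comes a 30.0 kcal/mol barrier in electronic energy above the reactant at its lowest located minimum at ωB97X-D/def2-SVP//B3LYP-D3(BJ)/def2-SVP in the gas phase. Last in that order, the computed result is a 30.6 kcal/mol barrier in electronic energy above the reactant at its lowest located minimum at ωB97X-D/def2-TZVP//B3LYP-D3(BJ)/def2-SVP in the gas phase.

One more thing has to be known: what separates the two ends of the path, ring against open chain? Between `CC1(C)C=C(c2ccc(Br)cc2)C=CS1` and `CC(C)=C/C(=C\C=S)c1ccc(Br)cc1` the computed figure is a 14.5 kcal/mol reaction energy in electronic energy between the separate, relaxed molecules of the two sides at B3LYP-D3(BJ)/def2-SVP in the gas phase. Next comes an 18.6 kcal/mol reaction energy in electronic energy between the separate, relaxed molecules of the two sides at ωB97X-D/def2-SVP//B3LYP-D3(BJ)/def2-SVP in the gas phase. The third figure is an 18.8 kcal/mol reaction energy in electronic energy between the separate, relaxed molecules of the two sides at ωB97X-D/def2-TZVP//B3LYP-D3(BJ)/def2-SVP in the gas phase.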